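`C/[C:1](O[C:3](=O)[NH2:5])=[CH:8]\N`

Start with the ring of four reacting atoms at the saddle point, C1, C3, N5 and C8, and look at the step they belong to: `C/[C:1](O[C:3](=O)[NH2:5])=[CH:8]\N>>C[C:1]1([CH:8](N)[NH2:5])O[C:3]1=O`. A class here gathers steps in which the same bonds change; in this step a carbon-carbon bond forms, a carbon-nitrogen bond forms, a carbon-nitrogen bond breaks and a carbon-carbon double bond becomes a single bond; its fellow members are steps that start from one molecule, from two public data sets, recomputed here. Of a structure only the changing bonds, and which of them have an atom in common, decide on membership; 10 non-hydrogen atoms is the largest member's size.

What is the reactant, then? You have an open-chain carbamate of an enol, with a double bond between C1 and C8. C1 carries a methyl group and the oxygen that links it to C3. C8 carries an amino group and one hydrogen. And C3? It is the carbonyl carbon of the carbamate group, bonded to that linking oxygen, to its own carbonyl oxygen and to N5, the nitrogen of an amino group. Now you can name each change by its atoms. C3-C1 forms, N5-C8 forms, C3-N5 breaks, and C1-C8 drops to a single bond. What do you have at the end? The product is a lactone with a three-membered ring, made up of C1, C3 and the linking oxygen. In it, C3 keeps only the ring bonds and its carbonyl oxygen, C1 now bears the methyl group and C8 as well as its two ring bonds, and C8 now bears two amino groups, one of them N5, and one hydrogen.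

The two barriers are taken from the minimum at the reactant end of the path; one level serves throughout, B3LYP-D3(BJ)/def2-SVP in the gas phase, for geometries and harmonic frequencies too; in this class one molecule passes through the saddle point. To the electronic barrier is added the change in zero-point energy, the energy that a molecule's vibrations keep even at absolute zero. This step's barrier is 68.6 kcal/mol in electronic energy and 67.6 kcal/mol with zero-point energy: a correction of -1.0 kcal/mol. 180 steps counted for the class: a median correction of -2.0 kcal/mol, four in five between -3.8 kcal/mol and -1.2 kcal/mol; this step's correction lies over that range. A margin of 1.8 kcal/mol around the electronic barrier less 2.0 kcal/mol took in at least four in five of these steps: keep it for a further step. Tried on this step: 68.6 kcal/mol with 2.0 kcal/mol taken off comes to 66.6 kcal/mol; the calculation gives 67.6 kcal/mol: 1.0 kcal/mol off, inside the margin; the margin is the greater distance from the median to an end of the range, so a step past the end nearer the median may still fall inside it.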